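`C/[N+:4]([CH2-:8])=[CH:6]/c1ccc([N+](=O)[O-])cc1.C[C:7]#[CH:1]>>C[N:4]1[CH2:8][C:7](C)=[CH:1][C@H:6]1c1ccc([N+](=O)[O-])cc1`

`C/[N+:4]([CH2-:8])=[CH:6]/c1ccc([N+](=O)[O-])cc1.Cl[C:7]#[CH:1]>>C[N:4]1[CH2:8][C:7](Cl)=[CH:1][C@H:6]1c1ccc([N+](=O)[O-])cc1`

One class holds both reactions shown: taken from left to right as drawn, either one is a 1,3-dipolar cycloaddition of an azomethine ylide to an alkyne.

One change separates the two reactions: the group on C7 is a methyl group in the methyl member and a chlorine atom in the chloro member. The left-hand side of each holds two molecules. One is the azomethine ylide, the same in both members: N4 is formally positive, carries a methyl group, is joined to the formally negative methylene end C8 and is double-bonded to C6, and C6 bears a hydrogen and the nitrophenyl ring. The other is the alkyne, with a triple bond between C7 and C1, and C1 bears a hydrogen. The right-hand side of each holds one molecule, a five-membered ring with one nitrogen. Going round that ring, the atoms run N4, C8, C7, C1, C6 and back to N4. Two bonds are new on the right-hand side: C6-C1 and C8-C7. No pair of atoms bonded on the left is unbonded on the right. C1-C7, triple on the left, is a double bond on the right. The carbon-nitrogen double bond of the ylide is a single bond in the ring, and the formal charges on N4 and C8 are gone. The changed group sits on C7 on both sides, directly on an atom whose bonds change: on the alkyne carbon at the left, and at the right on the ring carbon that holds the new bond to C8 and the double bond to C1.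

The four reaction energies are electronic energies, computed for the gas phase; the four numbers rest on the structures optimised at B3LYP-D3(BJ)/def2-SVP; lower means further towards the negative; at 1.0 kcal/mol or less apart, two reaction energies are too close to call; a reaction energy is, for both members, the difference between the separate, relaxed molecules of the two sides, left-hand side subtracted from right-hand side.

At B3LYP-D3(BJ)/def2-SVP, -77.0 kcal/mol is computed as the reaction energy of the methyl member, -84.8 kcal/mol as that of the chloro member; the two differ by 7.8 kcal/mol, with the chloro member the lower.

At B3LYP-D3(BJ)/def2-TZVP the methyl member shows a reaction energy of -69.6 kcal/mol, the chloro member one of -77.9 kcal/mol: a difference of 8.3 kcal/mol, and the chloro member lies lower.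

On paper, the chloro member's reaction forwards and the methyl member's backwards add up to an exchange, whose energy is the chloro member's reaction energy less the methyl member's.

The step from B3LYP-D3(BJ)/def2-SVP to B3LYP-D3(BJ)/def2-TZVP changes the reaction energy of the methyl member by +7.4 kcal/mol and that of the chloro member by +6.9 kcal/mol; that takes the difference from -7.8 kcal/mol to -8.3 kcal/mol: a change of 0.5 kcal/mol.

Within the class (876 counted pairs from 582 reactions), the median sizes are 7.4 kcal/mol for the shift of a reaction energy and 0.4 kcal/mol for the change of a difference; in eight pairs out of ten the change stays at 0.9 kcal/mol or less; for the 763 pairs that can be ranked at B3LYP-D3(BJ)/def2-SVP, the ranking at B3LYP-D3(BJ)/def2-TZVP is the same in 738, reversed in none and too close to call in 25; this pair was itself counted for the class.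

If a further pair from the class is to be judged, no correction is applied: the difference at B3LYP-D3(BJ)/def2-SVP is taken over at B3LYP-D3(BJ)/def2-TZVP, and eight times out of ten that misses by 0.9 kcal/mol or less; in 738 of the 763 ranked pairs the lower member stays the same; for a single reaction energy the median shift is 7.4 kcal/mol: at least twice a difference's 0.4 kcal/mol; what is measured is the change of level, not the error of either level.

Carried over unchanged, this pair's difference would be off by 0.5 kcal/mol, within the 0.9 kcal/mol allowed; the ranking is the same both times: the chloro member lies lower at B3LYP-D3(BJ)/def2-SVP and at B3LYP-D3(BJ)/def2-TZVP.

How often such an estimate holds was counted on some computed cases of the class; for further cases it may hold less often.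

On the same geometries the more reliable ωB97M-V/def2-TZVP gives reaction energies of -82.5 kcal/mol for the methyl member and -90.7 kcal/mol for the chloro member.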